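`C=C[NH:7][O:6][CH3:5]>>C=C[N@H+:7]([O-:6])[CH3:5]` is the first reaction, and `C[n:9]1ccc[c:11]1[NH2:10]>>C[NH+:9]1[CH-]C=C[C:11]1=[NH:10]` is the second reaction. Each arrow leads from a structure with no formal charges to a structure that carries a positive and a negative formal charge.

The first reaction starts from a short open chain. A vinyl group sits on N7, which also carries a hydrogen and is bonded to O6. O6 starts with two bonds, to N7 and to the methyl carbon C5. The hydrogens of the reactant sit on the two vinyl carbons, on N7 and on C5.

What changes is where the methyl group is attached. C5-O6 breaks, and C5-N7 forms. The methyl group moves from O6 to its neighbour N7, and the bond between these two atoms stays in place. The carbon-carbon double bond of the vinyl group is drawn the same on both sides of the arrow.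

At the end N7 carries four bonds: to the vinyl group, to its hydrogen, to C5 and to O6. It bears a positive formal charge. O6 is left with its bond to N7 and bears a negative formal charge. N7 now holds four different groups, and the drawing gives it a fixed handedness.

The level is ωB97M-V/def2-TZVP on geometries from B3LYP-D3(BJ)/def2-SVP in the gas phase throughout; each barrier is counted from the minimum at the reactant end of the path. A frequency calculation at B3LYP-D3(BJ)/def2-SVP gives the zero-point and thermal terms; the temperature is 298.15 K. From electronic energy to free energy, the first reaction's barrier in kcal/mol reads 75.1 (electronic energy), 73.2 (zero-point energy added), 73.0 (enthalpy), 73.7 (free energy, harmonic, 1 atm), 73.5 (free energy, low modes after Grimme, 1 M).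

The second reaction starts from a five-membered ring. N9 is the ring nitrogen and carries a methyl group. C11, the ring carbon next to N9, carries an amino group with the nitrogen N10, and H10 is one of the hydrogens on N10. The other three ring atoms are carbons, each with its hydrogen.

What changes here is where H10 is attached. N10-H10 breaks, and N9-H10 forms. H10 passes between two nitrogens that are both bonded to C11, and at the saddle point the reacting atoms form a ring of four atoms. C11-N10 rises to a double bond.

At the end N9 carries four bonds: to its methyl group, to the former H10 and to its two ring neighbours. It bears a positive formal charge. The other ring neighbour of N9 is a carbon with a negative formal charge. Between that carbon and C11 stand two carbons joined by a double bond. N10 keeps a hydrogen at the end of its double bond to C11, and the five-membered ring is still there.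

From electronic energy to free energy, the second reaction's barrier in kcal/mol reads 76.5 (electronic energy), 72.8 (zero-point energy added), 72.3 (enthalpy), 73.5 (free energy, harmonic, 1 atm), 73.4 (free energy, low modes after Grimme, 1 M).

Drawing beside drawing, in the second reaction a hydrogen is among the atoms whose bonds form or break, in the first reaction none is; both start from one molecule and end as one; the two are paired because their electronic barriers lie within 5.0 kcal/mol, their heavy atoms within three, they share no molecule and are not of one class.

In both drawings the atom that receives the moving group is a nitrogen, and that nitrogen ends with a positive formal charge. In the first reaction the negative formal charge lands on O6, the atom the methyl group has left. In the second reaction it lands on a ring carbon, and N10, the atom H10 has left, ends neutral. The bond that breaks in the first reaction joins carbon to oxygen; the bond that breaks in the second reaction joins nitrogen to hydrogen. In the first reaction the vinyl group stays on N7 from start to end. In the second reaction the methyl group stays on N9 from start to end. The second reaction also redraws its double bonds, while the double bond of the first reaction stays where it was.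

From 1 atm to 1 M neither free-energy barrier moves: in each reaction one species becomes one saddle point. Apart from the standard state, the last step moves the first reaction's barrier by -0.2 and the second's by -0.1 kcal/mol: the low modes' treatment after Grimme.

In electronic energy the second reaction's barrier is the higher by 1.4 kcal/mol; in free energy (low modes after Grimme, 1 M) the two lie within 1.0 kcal/mol of each other: the gap has closed to within that mark. Zero-point energy gives +1.8, the step to enthalpy +0.3, the step to free energy -0.5 and the last step -0.1 kcal/mol to the first reaction's barrier less the second's: in sum +1.5 kcal/mol, from -1.4 kcal/mol in electronic energy to +0.1 kcal/mol in free energy (low modes after Grimme, 1 M); a plus raises the first reaction's barrier against the second's. Of the four steps zero-point energy moves the gap most; in 74 of every 100 pairs of this kind (a hydrogen at the changing bonds in one reaction alone; both from one molecule to one) chosen as this one is, computed alike, in which one step leads at all, the same step leads. With zero-point energy the second reaction's barrier changes by -3.7 and the first reaction's by -1.9 kcal/mol: the lower step is the second reaction's.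

In the second reaction as drawn, N10-H10 breaks on the amino group, outside the ring and attached at C11 beside the ring nitrogen N9.

As drawn, the first reaction starts with seven bonds to hydrogen, the second with eight. Above 2,500 cm-1 the first reaction has seven modes in the reactant and seven at the saddle point, the second eight and seven; in both the first count equals the number of bonds to hydrogen atoms; N10-H10, the one bond to hydrogen that breaks in the second reaction, stands beside one such mode that is missing at its saddle point; the first reaction has no bond to hydrogen that breaks and keeps every such mode. Of the two zero-point steps the modes above 2,500 cm-1 give 0.0 in the first reaction and -4.9 kcal/mol in the second, the lower in the second reaction; all other modes together give -1.9 in the first and +1.2 kcal/mol in the second. In this pair, as in 79 of 100 of its kind, the lower zero-point step is that of the reaction with a hydrogen among the atoms whose bonds form or break; here every pair of the kind is counted, whichever step leads, and only the two zero-point steps are compared. The modes above 2,500 cm-1 are the stretches of the bonds to hydrogen; in the second reaction the hydrogen whose bond breaks has no such stretch at the saddle point, and that stretch's zero-point energy comes off the barrier; all other modes together close again 3.1 kcal/mol of the gap of 4.9 kcal/mol that the modes above 2,500 cm-1 put between the two zero-point steps.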